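Partner A is `[CH:3]#[N+:1][CH2-:7]`, which bears N1, C3 and C7, and partner B is `COC(=O)C1=CC(=O)[CH:9]=[CH:6]C1=O`, which bears C6 and C9. In partner A the atoms C3, N1 and C7 stand in a row: C3 is drawn with a triple bond to the positively charged N1, and C7 is a methylene end that bears the formal negative charge. In partner B the double bond C9-C6 lies in a six-membered ring with a carbonyl group next to each of its carbons. The other double bond of that ring carries the ester group.

Which bonds have to change? C3-C9 forms and C7-C6 forms, so a five-membered ring is fused onto the six-membered one. C9-C6 drops to a single bond, as the drawn product shows, and C3-N1 drops from a triple to a double bond.

What would one expect from the structures alone? The forecaster reasoned that C7 carries the negative charge of its partner and should reach for the double bond as the nucleophilic end, a premise that is probably mistaken, since the nucleophilic end of a simple nitrile ylide is usually the nitrile carbon, here C3. On that premise it thought that C3 would be the weaker nucleophile, so that C3-C9 should stay the longer contact while C7-C6 would be the shorter and the further along. The forecaster argued that the carbonyl groups and the ester group should pull electrons out of the double bond, and it expected a small orbital gap between the partners. The forecaster concluded that the climb from the complex should be an easy one.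

How long are the two contacts at the saddle point? In the optimised structure C3-C9 at the transition state, 2.34 Å, is shorter than C7-C6, 2.57 Å. For the contact at C3, the blind forecast of 2.60 Å for C3-C9 at the transition state came out 0.26 Å too long. The forecast of 2.20 Å for C7-C6 came out 0.37 Å too short.

How far has each bond come? A word on definitions is needed here: the bond orders are of Wiberg's kind, in the IAO basis and the charges are IAO charges, at B3LYP-D3(BJ)/def2-SVP. By this count C3-C9 stands at 24% of its change in bond order at the transition state, and C7-C6 stands at 19% of its change in bond order. On the question of which bond is further, the blind forecast that C7-C6 would be further along than C3-C9 at the transition state has the numbers leaning against it: they put C3-C9 ahead, though not by enough on every measure for a firm call.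

Where between the two ends does this point lie? The saddle point is early, and the path runs in one stage.

Which partner gives electrons? According to the charges, partner A has given up 0.27 e of charge at the transition state.

How high is the climb? The convention for the energies: barriers are counted from the complex of the two partners; unless something else is named they are given in free energy (harmonic, 1 atm), in the gas phase, at ωB97M-V/def2-TZVP//B3LYP-D3(BJ)/def2-SVP. The calculation finds a barrier of 4.8 kcal/mol in free energy (harmonic, 1 atm) above the complex of the two partners at ωB97M-V/def2-TZVP//B3LYP-D3(BJ)/def2-SVP in the gas phase. With respect to this height, the blind forecast of 9.5 kcal/mol for the barrier in free energy (harmonic, 1 atm) above the complex of the two partners at ωB97M-V/def2-TZVP//B3LYP-D3(BJ)/def2-SVP in the gas phase came out 4.7 kcal/mol too high.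

Where does the step end? The fused product is reached with a reaction energy of -59.0 kcal/mol in free energy (harmonic, 1 atm) between the minima at the two ends of the path at ωB97M-V/def2-TZVP//B3LYP-D3(BJ)/def2-SVP in the gas phase.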